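Look at the bonds that have to be made and broken in `CC[C:4]#[N+:5][CH2-:8].CCC/[CH:6]=[CH:9]\C>>CCC[C@H:6]1[C:4](CC)=[N:5][CH2:8][C@H:9]1C`. Two bonds form, C4-C6 and C8-C9, and no bond is drawn as breaking. C6-C9 drops to a single bond, and C4-N5 drops from a triple to a double bond. Where do these atoms come from? C4 and C8 are the two ends of `[CH2-:8][N+:5]#[C:4]CC`, joined through N5, and C6 and C9 are the two alkene carbons of `C/[CH:9]=[CH:6]\CCC`. Each molecule brings two of the four atoms that get a new bond. Now read the product: C4, N5, C8, C9 and C6 make a ring of five atoms, with the ethyl group on C4, the propyl group on C6 and the methyl group on C9. As drawn, from left to right, this step is a 1,3-dipolar cycloaddition of a nitrile ylide to an alkene.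

The saddle point and the minima on both sides were optimised at B3LYP-D3(BJ)/def2-SVP, and that is the geometry's own level. Every other level you meet today is a single point on those optimised structures. What is open, then? How high is the barrier at each level, how large is the reaction energy, and by how much does the barrier shift against the geometry's own level? The setting, unless another is named: electronic energy, B3LYP-D3(BJ)/def2-SVP, the gas phase, with a barrier measured from the separated molecules.

Begin with the geometry's own level, where the calculation gives a 5.8 kcal/mol barrier at B3LYP-D3(BJ)/def2-SVP in the gas phase, in electronic energy, above the separated molecules. And the reaction energy? For the step as drawn, you have a -70.3 kcal/mol reaction energy at B3LYP-D3(BJ)/def2-SVP in the gas phase, in electronic energy, between the separate, relaxed molecules of the two sides.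

Now keep the structures and take M06-2X/6-31G(d). What barrier appears? On those geometries, the calculation yields a 6.4 kcal/mol barrier at M06-2X/6-31G(d)//B3LYP-D3(BJ)/def2-SVP in the gas phase, in electronic energy, above the separated molecules. With B3LYP-D3(BJ)/def2-SVP as the reference, M06-2X/6-31G(d)//B3LYP-D3(BJ)/def2-SVP moves the barrier, counted from the separated molecules, by no more than 0.6 kcal/mol, in electronic energy in the gas phase: the two values count as about the same. The reaction energy comes out as a -80.7 kcal/mol reaction energy at M06-2X/6-31G(d)//B3LYP-D3(BJ)/def2-SVP in the gas phase, in electronic energy, between the separate, relaxed molecules of the two sides.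

One level remains, M06-2X/def2-TZVP. What does it give you? On the same geometries, you find a 9.0 kcal/mol barrier at M06-2X/def2-TZVP//B3LYP-D3(BJ)/def2-SVP in the gas phase, in electronic energy, above the separated molecules. With B3LYP-D3(BJ)/def2-SVP as the reference, M06-2X/def2-TZVP//B3LYP-D3(BJ)/def2-SVP gives a barrier, counted from the separated molecules, that is 3.2 kcal/mol higher, in electronic energy in the gas phase. For the reaction energy, you read a -73.5 kcal/mol reaction energy at M06-2X/def2-TZVP//B3LYP-D3(BJ)/def2-SVP in the gas phase, in electronic energy, between the separate, relaxed molecules of the two sides.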